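The structures as drawn settle the starting picture of this displacement. In `C[S-:3]` the sulfur S3 carries the formal negative charge and a single methyl group. In `C[CH2:1][Br:7]` the carbon C1 is a methylene carbon bonded to a methyl group, to two hydrogens and to the bromine Br7. The products are the thioether `C[S:3][CH2:1]C`, in which S3 is now joined to C1, and the free anion `[Br-:7]`, which has taken over the negative charge. Two bonds change. S3-C1 forms, and C1-Br7 breaks. No other bond between heavy atoms differs between the two sides of the equation, and the methyl groups on S3 and on C1 are carried through untouched.

What the drawing leaves open is the course between these end points. Where on the path does the transition state lie? Do the two bonds change in a single event or in separate episodes? How high is the barrier, and how does its value depend on the method chosen for the energy?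

Two conventions are needed for what comes next. Throughout, bond orders are Wiberg bond orders in the IAO basis and charges are IAO charges. In addition, energies are given in electronic energy at B3LYP-D3(BJ)/ma-def2-SVP (with p functions on hydrogen) in a conductor-like polarizable continuum model of acetonitrile, unless something else is named, and a barrier is counted from the complex of the two partners; the geometries were optimised in that medium too.

The natural place to begin is the reactant end of the path, where the quantities of interest are the distance from sulfur to the methylene carbon and the state of the bond to bromine. In the calculation, 1% into the stretch of the path in which the bonds change, the electronic energy at B3LYP-D3(BJ)/ma-def2-SVP (with p functions on hydrogen) in a conductor-like polarizable continuum model of acetonitrile stands at 4.2 kcal/mol above the complex of the two partners; S3-C1 is 3.14 Å long (bond order 0.05), C1-Br7 is 2.07 Å long (0.88).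

On the shape of the event, along the path the bonds change in one stage. The location of the saddle point is given on the same scale: the transition state lies at 35% of the stretch of the path in which the bonds change. A verdict on its character is also available, and judged by how far the bond changes have come, the transition state is early.

Beyond the saddle point the thing to inspect is the pair of distances around C1, with sulfur on one side and bromine on the other, and the bond orders that go with them. At the second point considered, 49% into the stretch of the path in which the bonds change, the electronic energy at B3LYP-D3(BJ)/ma-def2-SVP (with p functions on hydrogen) in a conductor-like polarizable continuum model of acetonitrile stands at 7.5 kcal/mol above the complex of the two partners; S3-C1 is 2.62 Å long (bond order 0.50), C1-Br7 is 2.54 Å long (0.35). For each bond the calculation also marks the midpoint of its own change. For the bond to sulfur, S3-C1 is half changed at 50% of the stretch of the path in which the bonds change. For the bond to bromine, C1-Br7 is half changed at 40% of that stretch.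

There remains the height of the climb. The path itself yields a 9.2 kcal/mol barrier in electronic energy above the complex of the two partners at B3LYP-D3(BJ)/ma-def2-SVP (with p functions on hydrogen) in a conductor-like polarizable continuum model of acetonitrile. A single-point energy on the same geometries with the second functional returns a 13.3 kcal/mol barrier in electronic energy above the complex of the two partners at ωB97M-V/def2-TZVP//B3LYP-D3(BJ)/ma-def2-SVP (with p functions on hydrogen) in a conductor-like polarizable continuum model of acetonitrile.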